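How far does the barrier of the step `CO[C@:3]12[CH:4]=[CH:6][C@H:7]([C:2](=O)[O:8]1)[C:1](C(C)=O)=[CH:9]2>>CO[c:3]1[cH:4][cH:6][cH:7][c:1](C(C)=O)[cH:9]1.O=[C:2]=[O:8]` depend on the kind of calculation, and what allowance does that leave for a next step of its class? The reactant is a bicycle with bridgehead carbons C3 and C7. C3 bears a methoxy group and the ring oxygen O8, and C7 bears one hydrogen and the carbonyl carbon C2, with C2 bonded to O8 to complete one two-atom bridge. A second bridge runs from C7 through C1 to C9 and on to C3, with C1 doubly bonded to C9; C1 bears an acetyl group and C9 one hydrogen. The third bridge is C6 and C4, joined by a double bond, with C6 bonded to C7 and C4 bonded to C3. The step drawn here, read from left to right, is a retro-Diels-Alder loss of carbon dioxide from the bicyclic adduct of a 2-pyrone and an alkyne. C7-C2 breaks and C3-O8 breaks. The C2 and O8 bridge departs as carbon dioxide, in which O8-C2 rises to a double bond. New in `CO[c:3]1[cH:4][cH:6][cH:7][c:1](C(C)=O)[cH:9]1` is a benzene ring of C3, C4, C6, C7, C1 and C9: beyond the ring, C3 now bears its methoxy group alone and C7 its hydrogen alone. Counted from the reactant at its lowest located minimum: electronic energies, gas phase, geometries from B3LYP-D3(BJ)/def2-SVP throughout. Between B3LYP-D3(BJ)/def2-SVP and ωB97M-V/def2-TZVP this step's barrier moves by +4.1 kcal/mol: from 7.3 kcal/mol to 11.4 kcal/mol. Eight of ten of the 357 steps of its class computed alike show a move between +4.3 kcal/mol and +5.3 kcal/mol, with a median of +4.8 kcal/mol: this step lies under the lower end of that span. Take the barrier at B3LYP-D3(BJ)/def2-SVP of a next step computed alike and add the median of its class; the barrier at ωB97M-V/def2-TZVP should lie within 0.5 kcal/mol of that: it held in eight of ten or more of these steps. Taken as it is, this step's barrier at B3LYP-D3(BJ)/def2-SVP misses the one at ωB97M-V/def2-TZVP by 4.1 kcal/mol; once the median is added the distance is 0.7 kcal/mol (the sum: 12.1 kcal/mol): outside the allowance. The 357 steps counted do not include this step.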